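Student: How close can one come to this transition state by looking at the two drawn molecules alone, and where does the calculation land?

Let us begin with what the forecaster could see. It had the drawn structures, the list of bonds that change, and the method and medium that were asked for. It had no energy, no length and no bond order from the calculation. The reaction is `[OH:1][N:6]=[CH2:5].[H]/[N:7]=[N:3]\N=C>>C=N[N:3]([N+:6]([O-:1])=[CH2:5])[NH2:7]`, and partner A is `[CH2:5]=[N:6][OH:1]`, which bears O1, C5, N6 and H1, and partner B is `[H]/[N:7]=[N:3]\N=C`, which bears N3 and N7. The drawing tells the following. N6-N3 forms, H1-N7 forms, and O1-H1 breaks. In the product N6 carries a formal positive charge and O1 a formal negative one, while N7 ends up bearing two hydrogens. The reacting atoms O1, H1, N7, N3 and N6 close a ring of five atoms at the transition state.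

From this the forecaster reasoned as follows. It thought that the lone pair on N6 would attack N3 while the hydroxyl hydrogen H1 would pass to N7. The forecaster judged N6 to be a weak nucleophile, since the methylene group on it should donate poorly. It reasoned that the bond from O1 to H1 should be costly to break. The forecaster argued that a charge-separated adduct of two neutral partners should lie near or above the starting complex in the gas phase. The forecaster concluded that the transition state should therefore be late, that the new nitrogen-nitrogen contact should already be that of a stretched single bond, and that the oxygen-hydrogen distance should be clearly elongated. For the barrier it expected a value that would reflect the weak nucleophile, the bond to be broken and the five-membered arrangement.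

Now to the calculated geometry, beginning with the new nitrogen-nitrogen bond. The optimised saddle point has N6-N3 at 2.20 Å at the transition state, and the same contact ends as N6-N3 at 1.50 Å at the product end of the path. The blind forecast of 1.80 Å for N6-N3 at the transition state came out 0.40 Å too short.

Next comes the hydrogen that is handed over. It starts with O1-H1 at 0.98 Å at the reactant end of the path, and the saddle point shows O1-H1 at 1.34 Å at the transition state. For this distance, the forecast of 1.20 Å for O1-H1 came out 0.14 Å too short, which counts as a hit. On the receiving side the calculation finds H1-N7 at 1.17 Å.

How far has each bond come? A word on terms: by bond order is meant the Wiberg bond order in the IAO basis, by charge the IAO charge, at B3LYP-D3(BJ)/def2-SVP. For the hydrogen transfer, H1-N7 has covered 59% of the way to its product bond order at the transition state, and O1-H1 has covered 58% of the way to its product bond order. For the heavy-atom bond, N6-N3 has covered 31% of the way to its product bond order. Over all of them, the three forming and breaking bonds have made 49% of their change in bond order on average. As for where on the path the saddle point lies, the blind forecast that the transition state would be late does not hold: the saddle point is central.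

What remains is the height. The convention is this: barriers are counted from the complex of the two partners; unless something else is named they are given in electronic energy, in the gas phase, at ωB97M-V/def2-TZVP//B3LYP-D3(BJ)/def2-SVP. The two ends of the path are separated by a 15.0 kcal/mol reaction energy in electronic energy between the minima at the two ends of the path at ωB97M-V/def2-TZVP//B3LYP-D3(BJ)/def2-SVP in the gas phase. Between them stands a barrier in electronic energy above the complex of the two partners at ωB97M-V/def2-TZVP//B3LYP-D3(BJ)/def2-SVP in the gas phase that comes to 38.7 kcal/mol. Set against that number, the blind forecast of 32.0 kcal/mol for the barrier in electronic energy above the complex of the two partners at ωB97M-V/def2-TZVP//B3LYP-D3(BJ)/def2-SVP in the gas phase came out 6.7 kcal/mol too low.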